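`COc1cccc[c:3]1[N+:4]#[C-:1]`

Two bonds change in this step, C3-C1, which has to be made, and C3-N4, which has to be broken: `COc1cccc[c:3]1[N+:4]#[C-:1]>>COc1cccc[c:3]1[C:1]#[N:4]`. As drawn, from left to right, this step is a rearrangement of an isocyanide to a nitrile. The reactant, `[C-:1]#[N+:4][c:3]1ccccc1OC`, is a benzene ring with two substituents on neighbouring carbons, an isocyano group and a methoxy group. The ring carbon C3 bears the isocyano group through its nitrogen, N4. N4 has two partners, C3 and the terminal carbon C1, and a triple bond joins it to C1, while C1 is bonded to N4 alone. As drawn, N4 carries a formal positive charge and C1 a formal negative charge. The methoxy oxygen is bonded to the ring carbon next to C3, and a methyl group completes that substituent. The product, `COc1cccc[c:3]1[C:1]#[N:4]`, is a benzene ring with a cyano group and a methoxy group on neighbouring carbons. C3 now bears the cyano group through its carbon, C1, and N4 stands at the open end of that group, bonded to C1 alone. The product is drawn with neither of the formal charges of the reactant. The two molecules are isomers, with the same atoms on each side. By reaction energy is meant the difference between the reactant and the product, each at its lowest located minimum; the geometries come from B3LYP-D3(BJ)/def2-SVP and stay the same at both levels; the energies are electronic, in the gas phase. This step's reaction energy reads -20.5 kcal/mol at B3LYP-D3(BJ)/def2-SVP and -20.8 kcal/mol at ωB97M-V/def2-TZVP: a shift of -0.3 kcal/mol. Among the 192 steps counted for this class, the median shift is -0.5 kcal/mol and eight of ten fall between -0.6 kcal/mol and -0.3 kcal/mol; this step, one of those counted, lies at the upper end of that span. With a further step of this class in hand, the reaction energy at ωB97M-V/def2-TZVP is estimated as the one at B3LYP-D3(BJ)/def2-SVP less 0.5 kcal/mol, allowing 0.2 kcal/mol, that span's farthest reach from its median; that margin is on the change of level alone. For this step the rule yields -20.5 kcal/mol less 0.5 kcal/mol, that is -21.0 kcal/mol; the value computed at ωB97M-V/def2-TZVP is -20.8 kcal/mol, a gap of 0.2 kcal/mol, inside the margin.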